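`C[C:9]1=[CH:2][C@H:1]2[O:6][C:7](=O)[C@:10]1(C(F)(F)F)[CH:3]=[CH:4]2>>O=[C:7]=[O:6].C[c:9]1[c:10](C(F)(F)F)[cH:3][cH:4][cH:1][cH:2]1`

`COB(OC)[C:9]1=[CH:2][C@H:1]2[O:6][C:7](=O)[C@:10]1(C(F)(F)F)[CH:3]=[CH:4]2>>O=[C:7]=[O:6].COB(OC)[c:9]1[c:10](C(F)(F)F)[cH:3][cH:4][cH:1][cH:2]1`

The two reactions shown share their class: either one, taken from left to right as drawn, is a retro-Diels-Alder loss of carbon dioxide from the bicyclic adduct of a 2-pyrone and an alkyne.

The two reactions differ at C9 alone: the methyl member carries a methyl group on that atom, and the dimethoxyboryl member carries a dimethoxyboryl group, attached through boron. Each left-hand side is a single bicyclic molecule with bridgeheads C1 and C10, joined by three bridges of two atoms each: C2 and C9, linked by a double bond; C3 and C4, also linked by a double bond; and O6 and C7, linked by a single bond, with C7 also bearing a carbonyl oxygen. C10 bears a trifluoromethyl group. Each right-hand side holds two molecules: carbon dioxide, made up of C7, O6 and the carbonyl oxygen, and a benzene ring of C1, C2, C9, C10, C3 and C4. Two bonds break, C10-C7 and C1-O6. O6-C7 rises to a double bond. C10-C3, C10-C9, C4-C1 and C1-C2, all single on the left-hand side, gain double-bond character as bonds of the benzene ring, and C3-C4 and C9-C2 become bonds of that ring as well. The changed group sits on C9 on both sides, an atom with two ring bonds that change, C9-C2 and C10-C9. C9 is next to C10, one end of the broken C10-C7 bond, and C2 stands between C9 and C1, the carbon end of the broken C1-O6 bond.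

A difference of 1.0 kcal/mol or less is too close to call; above that, the lower reaction energy is the more negative or less positive one; only the kind of energy changes; level and medium stay B3LYP-D3(BJ)/def2-SVP and the gas phase; a reaction energy is, for both members, the difference between the separate, relaxed molecules of the two sides, left-hand side subtracted from right-hand side; reactants and products keep the structures optimised at B3LYP-D3(BJ)/def2-SVP, where their harmonic frequencies are computed as well; in the free energies the temperature is 298.15 K and each molecule is an ideal gas at 1 atm; two product molecules have more free motion than the one reactant had, and only the free energy counts that gain of entropy. The reaction energies in electronic energy are -48.8 kcal/mol (the methyl member) and -48.1 kcal/mol (the dimethoxyboryl member): too close to call, the difference being 0.7 kcal/mol. Taken in free energy, the reaction energy is -62.8 kcal/mol in the methyl member's case and -61.2 kcal/mol in the dimethoxyboryl member's; the methyl member's reaction energy is the lower of the two, by 1.6 kcal/mol. Run the dimethoxyboryl member's reaction forwards and the methyl member's backwards, on paper: the energy of that exchange is the dimethoxyboryl member's reaction energy less the methyl member's. The methyl member's reaction energy shifts by -14.0 kcal/mol between electronic energy and free energy; the dimethoxyboryl member's shifts by -13.1 kcal/mol; the difference was +0.7 kcal/mol and becomes +1.6 kcal/mol: a change of 0.9 kcal/mol. The count for this class covers 326 pairs built from 245 reactions: a pair's difference changes by a median of 0.4 kcal/mol, against 13.4 kcal/mol for a reaction energy alone, both as sizes; in eight pairs out of ten the change is 0.8 kcal/mol or less; for the 247 pairs that can be ranked in electronic energy, the ranking in free energy is the same in 213, reversed in none and too close to call in 34; this pair was itself counted. Looking ahead to the next pair of this class, carry the difference in electronic energy over unchanged; eight times out of ten the difference in free energy lies within 0.8 kcal/mol of that; of the 247 ranked pairs the ranking survives in 213; one reaction energy alone shifts by 13.4 kcal/mol in the median, at least double the 0.4 kcal/mol of a difference; the counts compare one setting with the other and give no verdict on the harmonic treatment. Carried over unchanged, this pair's difference would be off by 0.9 kcal/mol, outside the 0.8 kcal/mol allowed; the call is too close in electronic energy; in free energy the lower reaction energy belongs to the methyl member.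

How often such an estimate holds was counted on some computed cases of the class; for further cases it may hold less often.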